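`Fc1cc(F)cc(-c2cccc[c:2]2[N+:6]#[C-:5])c1`

A: Look at C2 as drawn. It is a carbon of a benzene ring and it carries N6, which is triple-bonded to the terminal atom C5. N6 bears the formal plus charge and C5 the formal minus. The ring carbon next to C2 carries a second benzene ring, and that ring has two fluorine atoms. The step is `Fc1cc(F)cc(-c2cccc[c:2]2[N+:6]#[C-:5])c1>>Fc1cc(F)cc(-c2cccc[c:2]2[C:5]#[N:6])c1`.

B: Which bonds change?

A: C2-N6 breaks and C2-C5 forms. On the right, C5 is bonded to C2 and N6 is the terminal atom, still triple-bonded to C5.

The step drawn here, read from left to right, is a rearrangement of an isocyanide to a nitrile.

B: How high is the saddle point between the two structures? And is "the barrier" one number, or several?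

A: Energies are given in electronic energy at ωB97M-V/def2-TZVP//B3LYP-D3(BJ)/def2-SVP in the gas phase, unless something else is named, and a barrier is counted from the reactant at its lowest located minimum. The step faces a 37.1 kcal/mol barrier in electronic energy above the reactant at its lowest located minimum at ωB97M-V/def2-TZVP//B3LYP-D3(BJ)/def2-SVP in the gas phase.

B: What comes of adding zero-point energy?

A: The step then shows a 35.5 kcal/mol barrier in electronic energy with zero-point energy above the reactant at its lowest located minimum at ωB97M-V/def2-TZVP//B3LYP-D3(BJ)/def2-SVP in the gas phase. Seen as a shift, going from electronic energy to electronic energy with zero-point energy at B3LYP-D3(BJ)/def2-SVP in the gas phase lowers the barrier, counted from the reactant at its lowest located minimum, by 1.6 kcal/mol.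

B: Next on the list is the enthalpy of activation. What do you mean by it?

A: The enthalpy of activation is the heat content of the saddle point minus that of the reactant, thermal terms included.

B: And for this step?

A: The calculation has a 35.3 kcal/mol barrier in enthalpy above the reactant at its lowest located minimum at ωB97M-V/def2-TZVP//B3LYP-D3(BJ)/def2-SVP in the gas phase.

B: And free energy, with every mode treated as harmonic?

A: Here the step stands at a 35.7 kcal/mol barrier in free energy (harmonic, 1 atm) above the reactant at its lowest located minimum at ωB97M-V/def2-TZVP//B3LYP-D3(BJ)/def2-SVP in the gas phase.

B: What if the low modes get their own treatment?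

A: That version comes to a 35.7 kcal/mol barrier in free energy (low modes after Grimme, 1 atm) above the reactant at its lowest located minimum at ωB97M-V/def2-TZVP//B3LYP-D3(BJ)/def2-SVP in the gas phase.

B: Now change the standard state. What happens to each of those two?

A: The harmonic version becomes a 35.7 kcal/mol barrier in free energy (harmonic, 1 M) above the reactant at its lowest located minimum at ωB97M-V/def2-TZVP//B3LYP-D3(BJ)/def2-SVP in the gas phase. The version with treated low modes becomes a 35.7 kcal/mol barrier in free energy (low modes after Grimme, 1 M) above the reactant at its lowest located minimum at ωB97M-V/def2-TZVP//B3LYP-D3(BJ)/def2-SVP in the gas phase.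

B: From where is the count taken? Is there a second starting point to consider?

A: The minimum at the reactant end of the path is a starting point of its own. From there the step shows a 37.1 kcal/mol barrier in electronic energy above the minimum at the reactant end of the path at ωB97M-V/def2-TZVP//B3LYP-D3(BJ)/def2-SVP in the gas phase.

B: Where does the step lead, once the saddle point is passed?

A: It leads to `N#Cc1ccccc1-c1cc(F)cc(F)c1`. One figure for the step is a -19.4 kcal/mol reaction energy in electronic energy between the minima at the two ends of the path at B3LYP-D3(BJ)/def2-SVP in the gas phase. The other figure is a -19.9 kcal/mol reaction energy in electronic energy between the minima at the two ends of the path at ωB97M-V/def2-TZVP//B3LYP-D3(BJ)/def2-SVP in the gas phase.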